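Start with the groups on and next to the reacting atoms, as drawn: `Cl[C:6]([CH:2]=[C:7]=[O:3])=[O:5].C[C:9](c1cccc(Cl)c1)=[O:4]>>C[C@@:9]1(c2cccc(Cl)c2)[O:5][C:6](Cl)=[CH:2][C:7](=[O:3])[O:4]1`. As drawn, from left to right, this step is a [4+2] cycloaddition of an alpha-oxoketene with a carbonyl compound to a 1,3-dioxin-4-one.

In `[O:3]=[C:7]=[CH:2][C:6](=[O:5])Cl` the carbon C2 bears one hydrogen and stands between two carbons of different kinds. On one side lies C7, the ketene carbon, with double bonds to C2 and to O3. On the other side lies C6, the carbon of an acid chloride, which bears a chlorine and a double bond to O5. Read along the chain, O5, C6, C2 and C7 are four atoms in a row with a double bond at each end and a single bond in the middle.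

The partner, `C[C:9](=[O:4])c1cccc(Cl)c1`, is a ketone. Its carbonyl carbon C9 bears a methyl group and an aromatic ring with a chlorine meta to C9, and its carbonyl oxygen is O4. That ring chlorine stays out of the step.

Two bonds form: O5-C9 joins the acid chloride oxygen to the ketone carbon, and C7-O4 joins the ketene carbon to the ketone oxygen. The ketone's C9-O4 drops to a single bond. In the chain, O5-C6 and C2-C7 each drop to a single bond, and C6-C2 rises to a double bond.

The product, `C[C@:9]1(c2cccc(Cl)c2)[O:4][C:7](=[O:3])[CH:2]=[C:6](Cl)[O:5]1`, has a new six-membered ring. C9 now bears two ring oxygens, the methyl group and the aromatic ring, and it is a stereocentre as drawn. C7 bears O4 and its carbonyl oxygen O3, and C6 bears O5 and its chlorine.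

The geometries come from B3LYP-D3(BJ)/def2-SVP; the barriers, electronic energies in the gas phase, count from the complex of the two partners. At B3LYP-D3(BJ)/def2-SVP the saddle point lies 0.4 kcal/mol below the separated molecules and above the complex to which they first bind, 9.1 kcal/mol below them: the barriers here count from that complex. The depth of the complex is no sharp number here: in a double-zeta basis close partners borrow each other's basis functions, and that lowers both the complex and the transition state by a few kcal/mol against the separated molecules. This step's barrier is 8.7 kcal/mol at B3LYP-D3(BJ)/def2-SVP and 9.8 kcal/mol at B3LYP-D3(BJ)/def2-TZVP: it moves by +1.1 kcal/mol. That move has a median of +1.7 kcal/mol in its class (248 steps computed alike) and runs from +0.8 kcal/mol to +2.4 kcal/mol in eight of ten: this step lies inside that span. In eight of ten or more of these steps the class's median, added to the barrier at B3LYP-D3(BJ)/def2-SVP, gave the barrier at B3LYP-D3(BJ)/def2-TZVP to within 0.9 kcal/mol: on a next step of the class computed alike allow for that much. This step's own sum, 10.4 kcal/mol, misses its barrier at B3LYP-D3(BJ)/def2-TZVP by 0.6 kcal/mol: within the allowance; taken as it is, the barrier at B3LYP-D3(BJ)/def2-SVP misses that at B3LYP-D3(BJ)/def2-TZVP by 1.1 kcal/mol; this step is one of the 248 steps counted.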